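`COC[C:6]1=[C:9](C(=O)OC)[C@H:3]2CC[C@@H:5]1[C:7]2=[O:2]`

I start with the drawing. The main ring of the reactant has six atoms, and two of them are methylene carbons. C6 carries a methoxymethyl group. C9 carries the ester group. C6 and C9 share a double bond. C9 is bonded to the bridgehead C3, and C6 is bonded to the bridgehead C5. C7 is a carbonyl carbon, double-bonded to O2, and it spans C3 and C5 as a bridge.

I write the step out: `COC[C:6]1=[C:9](C(=O)OC)[C@H:3]2CC[C@@H:5]1[C:7]2=[O:2]>>COC[C:6]1=[CH:5]CC[CH:3]=[C:9]1C(=O)OC.[C-:7]#[O+:2]`.

As drawn, from left to right, this step is a cheletropic loss of carbon monoxide from a cyclic ketone to a diene.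

Now I read off the changes. C3-C7 breaks. C5-C7 breaks. C3-C9 rises to a double bond, C6-C5 rises to a double bond, C7-O2 rises to a triple bond, and C9-C6 drops to a single bond. That fixes the bonds, so I turn to the height of the saddle point. How high is it? Does the number move when I change the kind of energy? Does it move when I change the level on the same geometries? What does a continuum solvent do to it?

I fix my convention now: unless something else is named, an energy here is an electronic energy at ωB97M-V/def2-TZVP on geometries from B3LYP-D3(BJ)/def2-SVP in the gas phase and a barrier is counted from the reactant at its lowest located minimum. On that footing, the calculation finds a 38.6 kcal/mol barrier in electronic energy above the reactant at its lowest located minimum at ωB97M-V/def2-TZVP//B3LYP-D3(BJ)/def2-SVP in the gas phase.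

I go through the kinds of energy in turn. Zero-point energy is the vibrational energy that a molecule keeps even at absolute zero. Including it, I have a 36.4 kcal/mol barrier in electronic energy with zero-point energy above the reactant at its lowest located minimum at ωB97M-V/def2-TZVP//B3LYP-D3(BJ)/def2-SVP in the gas phase. For enthalpy, I write a 36.7 kcal/mol barrier in enthalpy above the reactant at its lowest located minimum at ωB97M-V/def2-TZVP//B3LYP-D3(BJ)/def2-SVP in the gas phase. Free energy is next, with a 36.5 kcal/mol barrier in free energy (harmonic, 1 atm) above the reactant at its lowest located minimum at ωB97M-V/def2-TZVP//B3LYP-D3(BJ)/def2-SVP in the gas phase. Now I change the treatment of the low modes and reach a 36.3 kcal/mol barrier in free energy (low modes after Grimme, 1 atm) above the reactant at its lowest located minimum at ωB97M-V/def2-TZVP//B3LYP-D3(BJ)/def2-SVP in the gas phase. I change the standard state and note a 36.5 kcal/mol barrier in free energy (harmonic, 1 M) above the reactant at its lowest located minimum at ωB97M-V/def2-TZVP//B3LYP-D3(BJ)/def2-SVP in the gas phase. The same change with the Grimme treatment brings me to a 36.3 kcal/mol barrier in free energy (low modes after Grimme, 1 M) above the reactant at its lowest located minimum at ωB97M-V/def2-TZVP//B3LYP-D3(BJ)/def2-SVP in the gas phase.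

Next I keep the structures and swap the level. With the saddle point and the minima on both sides kept as optimised at B3LYP-D3(BJ)/def2-SVP, the barrier in electronic energy above the reactant at its lowest located minimum in the gas phase comes to 34.8 kcal/mol at B3LYP-D3(BJ)/def2-SVP, 39.8 kcal/mol at PBE0-D3(BJ)/def2-TZVP, 40.8 kcal/mol at ωB97X-D/def2-TZVP and 38.6 kcal/mol at ωB97M-V/def2-TZVP. I take the differences one at a time. Going from B3LYP-D3(BJ)/def2-SVP to PBE0-D3(BJ)/def2-TZVP//B3LYP-D3(BJ)/def2-SVP, in electronic energy in the gas phase, raises the barrier, counted from the reactant at its lowest located minimum, by 5.0 kcal/mol. Likewise, going from B3LYP-D3(BJ)/def2-SVP to ωB97X-D/def2-TZVP//B3LYP-D3(BJ)/def2-SVP, in electronic energy in the gas phase, raises the barrier, counted from the reactant at its lowest located minimum, by 6.0 kcal/mol.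

Continuum solvent comes last, and I take one solvent at a time. Going from the gas phase to a conductor-like polarizable continuum model of acetonitrile at B3LYP-D3(BJ)/def2-SVP, in electronic energy, raises the barrier, counted from the reactant at its lowest located minimum, by 1.5 kcal/mol. With the second model of that solvent, going from the gas phase to the SMD (solvation model based on density) continuum model of acetonitrile at B3LYP-D3(BJ)/def2-SVP, in electronic energy, raises the barrier, counted from the reactant at its lowest located minimum, by 2.6 kcal/mol. I switch solvents now. Going from the gas phase to a conductor-like polarizable continuum model of toluene at B3LYP-D3(BJ)/def2-SVP, in electronic energy, moves the barrier, counted from the reactant at its lowest located minimum, by 0.9 kcal/mol: the two values count as about the same. The second model gives its own answer: going from the gas phase to the SMD (solvation model based on density) continuum model of toluene at B3LYP-D3(BJ)/def2-SVP, in electronic energy, raises the barrier, counted from the reactant at its lowest located minimum, by 2.1 kcal/mol.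

Where does the step lead? The step shows a reaction energy of 9.7 kcal/mol in electronic energy between the minima at the two ends of the path at B3LYP-D3(BJ)/def2-SVP in the gas phase. It also shows a reaction energy of 7.7 kcal/mol in electronic energy between the minima at the two ends of the path at ωB97M-V/def2-TZVP//B3LYP-D3(BJ)/def2-SVP in the gas phase.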